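I begin with the drawing: `C/[N:5]=[N+:1](\C)[N-:2]C.CS[C:7]#[C:9]C>>CS[C:7]1=[C:9](C)[N:5](C)[N:1](C)[N:2]1C`. I read the azimine `C/[N:5]=[N+:1](\C)[N-:2]C` atom by atom. It is a chain of three nitrogens: N5, N1 and N2. N5 sits at one end and carries a methyl group. N1 stands in the middle, carries a methyl group too, and bears the formal positive charge. N2 sits at the other end, carries the third methyl group, and bears the formal negative charge. N5 and N1 are joined by a double bond as drawn. N1 and N2 are joined by a single bond. Now the alkyne `C[C:9]#[C:7]SC`. C7 and C9 are joined by a triple bond. C7 carries a methylthio group through its sulfur. C9 carries a methyl group. So each alkyne carbon carries one group, and the two groups differ.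

Now the right side of the arrow. `CS[C:7]1=[C:9](C)[N:5](C)[N:1](C)[N:2]1C` holds a ring. Its five ring atoms are N5, N1, N2, C7 and C9. It has no formal charges. N5 is bonded to C9, the carbon with the methyl group. N2 is bonded to C7, the carbon with the methylthio group.

The step drawn here, read from left to right, is a 1,3-dipolar cycloaddition of an azimine to an alkyne.

Two bonds form: N5-C9 and N2-C7. C9-C7 drops to a double bond. N5-N1 drops to a single bond. That is the drawn change, and I am done with the drawing. Now I want the path itself, so I fix my terms. Barriers are counted from the complex of the two partners; unless something else is named they are given in electronic energy, in the gas phase, at B3LYP-D3(BJ)/def2-SVP. By bond order is meant the Wiberg bond order in the IAO basis.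

I look at N5-C9 and N2-C7. In the calculation, 2% into the stretch of the path in which the bonds change, the electronic energy at B3LYP-D3(BJ)/def2-SVP in the gas phase stands at 10.9 kcal/mol above the complex of the two partners; N5-C9 is 2.64 Å long (bond order 0.06), N2-C7 is 2.67 Å long (0.05).

Where does the transition state lie? The transition state comes at 44% of the stretch of the path in which the bonds change. How far have the two forming bonds come there? The two forming bonds have made 30% of their change in bond order at the transition state, on average: by that measure (under 40% early, over 60% late) it is early; where it lies on the way, in per cent of the stretch, is another measure. How high is the barrier? The calculation finds a barrier in electronic energy above the complex of the two partners at B3LYP-D3(BJ)/def2-SVP in the gas phase that comes to 17.5 kcal/mol. Beside it stands a barrier in electronic energy above the complex of the two partners at ωB97M-V/def2-TZVP//B3LYP-D3(BJ)/def2-SVP in the gas phase that comes to 19.8 kcal/mol.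

The path has a single stage. I turn to N5-C9 and N2-C7 once more. On the computed path, 99% into the stretch of the path in which the bonds change, the electronic energy at B3LYP-D3(BJ)/def2-SVP in the gas phase stands at 25.9 kcal/mol below the complex of the two partners; N5-C9 is 1.47 Å long (bond order 1.01), N2-C7 is 1.55 Å long (0.97).

At 99% of that stretch the path is not yet at its end: the energy there lies 19.5 kcal/mol above the minimum at the product end of the path. The calculation gives a reaction energy of -45.4 kcal/mol in electronic energy between the minima at the two ends of the path at B3LYP-D3(BJ)/def2-SVP in the gas phase.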